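`C[Si](C)(C)[C:5]1=[CH:3][O:9][C@@H:4]1C`

The bonds at stake are O9-C4, O9-C3, C5-C4 and C3-C5, in the step `C[Si](C)(C)[C:5]1=[CH:3][O:9][C@@H:4]1C>>C[Si](C)(C)/[C:5](=[CH:4]\C)[CH:3]=[O:9]`. Of these four, O9-C4 is the one that breaks. O9-C3 rises to a double bond, C5-C4 rises to a double bond, and C3-C5 drops to a single bond. Nothing has to be made between atoms that were unbonded: each of the other three changes falls on a bond already present in the reactant. As drawn, C5, C3, O9 and C4 make up a four-membered ring, with the trimethylsilyl group on C5 and the methyl group on C4. In the product the ring is gone. An open chain remains, in which C3 is a carbonyl carbon doubly bonded to O9, and C5, which keeps its silicon, is doubly bonded to C4, which keeps its methyl group.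

As drawn, from left to right, this step is a four-electron ring opening of a 2H-oxete.

The saddle point of this step and the minima on both sides were optimised at B3LYP-D3(BJ)/def2-SVP, and each other level here is a single point on those structures. The level is B3LYP-D3(BJ)/def2-SVP in the gas phase and the energies are given in electronic energy, unless something else is named; a barrier is counted from the reactant at its lowest located minimum. What does a single point at M06-2X/6-311+G(d,p) do to the barrier of the geometry's own level? What does one at M06-2X/6-31G(d) do to it? And how high is the barrier at each of the three levels?

Set against B3LYP-D3(BJ)/def2-SVP, M06-2X/6-311+G(d,p)//B3LYP-D3(BJ)/def2-SVP raises the barrier, counted from the reactant at its lowest located minimum, by 5.3 kcal/mol, both in electronic energy in the gas phase. For the second single-point level, set against B3LYP-D3(BJ)/def2-SVP, M06-2X/6-31G(d)//B3LYP-D3(BJ)/def2-SVP raises the barrier, counted from the reactant at its lowest located minimum, by 6.8 kcal/mol, both in electronic energy in the gas phase.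

Now the barriers themselves, beginning at the level of the optimisation. The step has to pass a barrier of 22.8 kcal/mol in electronic energy above the reactant at its lowest located minimum at B3LYP-D3(BJ)/def2-SVP in the gas phase. The first single-point level gives the step a barrier of 28.1 kcal/mol in electronic energy above the reactant at its lowest located minimum at M06-2X/6-311+G(d,p)//B3LYP-D3(BJ)/def2-SVP in the gas phase. The second gives it a barrier of 29.6 kcal/mol in electronic energy above the reactant at its lowest located minimum at M06-2X/6-31G(d)//B3LYP-D3(BJ)/def2-SVP in the gas phase.

What remains is the energy of the whole change, from the four-membered ring to the open chain. The calculation returns a -25.1 kcal/mol reaction energy in electronic energy between the separate, relaxed molecules of the two sides at B3LYP-D3(BJ)/def2-SVP in the gas phase. The first single-point level yields a -21.4 kcal/mol reaction energy in electronic energy between the separate, relaxed molecules of the two sides at M06-2X/6-311+G(d,p)//B3LYP-D3(BJ)/def2-SVP in the gas phase. The second yields a -20.5 kcal/mol reaction energy in electronic energy between the separate, relaxed molecules of the two sides at M06-2X/6-31G(d)//B3LYP-D3(BJ)/def2-SVP in the gas phase.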